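Which bonds change in the step `[CH2:3]=[S+:1][O-:6].CCOC(=O)[C:2]#[CH:4]>>CCOC(=O)[C:2]1=[CH:4][CH2:3][S:1][O:6]1`, and how high is its barrier?

The ring of atoms in which the bonds change has five members at the saddle point: C3, S1 and O6 from one partner, C2 and C4 from the other. The three-atom partner, `[CH2:3]=[S+:1][O-:6]`, is a chain of three heavy atoms: the methylene end C3 is double-bonded to S1, and S1 is single-bonded to O6. As drawn, S1 carries a positive formal charge and O6 a negative one. The ends of this chain are C3 and O6. The second partner, `[CH:4]#[C:2]C(=O)OCC`, is an alkyne: C4 is the terminal carbon and bears a hydrogen, and C2 bears the ethyl ester group. The triple bond C4-C2 lies between these two carbons.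

Lay the ends of the chain against the two carbons of the triple bond and a ring closes. C3 meets C4, and O6 meets C2, which places the oxygen on the carbon with the ester group and the methylene end on the terminal carbon. C3-C4 forms and O6-C2 forms in the same step. C3-S1 drops to a single bond, and S1 is left with two single bonds, to C3 and to O6, and with no formal charge. C4-C2 drops to a double bond, which lies inside the new ring. S1-O6 is drawn single on both sides of the arrow. O6 carries no formal charge in the product, where it has single bonds to S1 and C2.

The product, `CCOC(=O)[C:2]1=[CH:4][CH2:3][S:1][O:6]1`, is a neutral five-membered ring of C2, C4, C3, S1 and O6. The ester group stays on C2, C4 keeps its hydrogen, and C3 is now a methylene group in the ring between C4 and S1. Every atom of the two partners ends up in this one product.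

What remains is the barrier of this step. No structure was relaxed in a solvent: each number there rests on single points at the gas-phase geometries and is set against the gas phase; energies are electronic, at B3LYP-D3(BJ)/def2-SVP, the barrier counted from the complex of the two partners; 0.5 kcal/mol or less counts as about the same. The calculation gives this step a barrier of 16.1 kcal/mol in the gas phase. Acetonitrile lowers the barrier by 1.0 kcal/mol in the conductor-like model and lowers it by 2.1 kcal/mol in SMD. Toluene lowers the barrier by 0.4 kcal/mol in the conductor-like model and lowers it by 1.8 kcal/mol in SMD: the first counts as about the same as in the gas phase. C3 and O6 are the two ends of the chain that closes onto C4 and C2. In the conductor-like model the barrier comes out 0.6 kcal/mol lower in acetonitrile than in toluene. C2 carries the ester group in the reactant and in the product. The charges are IAO charges. The labelled atoms are S1, O6 and C3 of the three-atom partner and C2 and C4 of the alkyne, and at them C3-C4 and O6-C2 form, C3-S1 drops to a single bond and C4-C2 drops to a double bond. Signs aside, the labelled atoms bear 0.40 e less charge at the transition state than at the reactant end of the path. In every 100 steps computed alike whose labelled atoms bear over 0.10 e less charge, signs aside, at the transition state, acetonitrile in the conductor-like model lowers the barrier in 30, raises it in 35 and leaves it about the same in 35: this step belongs to the 30 with the lower barrier; in SMD acetonitrile lowers this step's barrier. With the geometries unchanged, a better level, ωB97M-V/def2-TZVP, gives this step a gas-phase barrier of 23.7 kcal/mol.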